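Look at the reaction as drawn: `c1cc(Cl)ccc1C(OCC(=C)[C@@H]1C[C@H](C(C)=C)CC[C@@]1(C)[CH:1]=[CH2:3])=O.c1c(F)ccc([C:7]#[N+:2][O-:5])c1>>c1(ccc(C(=O)OCC(=C)[C@H]2[C@](CC[C@H](C2)C(C)=C)(C)[C@@H:1]2[CH2:3][C:7](c3ccc(F)cc3)=[N:2][O:5]2)cc1)Cl`. What do you see on the left? The substrate has a six-membered ring bearing three groups with a carbon-carbon double bond, and the one that reacts is the vinyl group made of C1 and C3. C3 is the terminal methylene end. C1 stands on a quaternary ring carbon that also bears a methyl group. And the partner? The fluorophenyl nitrile oxide has C7 carrying the aryl ring, with C7 joined to N2 and N2 joined to O5. Which bonds must change? C3-C7 forms, C1-O5 forms, C3-C1 turns into a single bond, and C7-N2 turns from a triple into a double bond. Do the other two double bonds of the substrate react? As drawn, they stay as they are. In the product you find a new five-membered ring on the quaternary ring carbon, with nitrogen and oxygen side by side in it.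

In kind, the step is a cycloaddition of a nitrile oxide to a terminal alkene.

Suppose you had only this drawing. What would you say about the transition state? The forecaster saw the structures, the bonds that change, the method and the questions, but no number. The forecaster expected C3-C7 to be the tighter contact at the transition state, because the terminal carbon should meet the dipole carbon with good overlap. The forecaster reasoned that C1-O5 would stay longer, because a carbon-oxygen contact should need less advance at this stage. It argued that the quaternary ring carbon next to C1 would keep the oxygen further off than in a simple terminal alkene. What about the barrier? The forecaster reasoned that bending the linear dipole would be the main cost. It expected part of the attraction between the partners to be lost at the transition state. It thought the surroundings of C1 should add a further share.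

Now to the calculation. Behind both energies and geometries stands OrbMol v2 (a neural network potential). The potential approximates ωB97M-V/def2-TZVPD. Energies and geometries both include a correction from a small network taught on related steps at the potential's target DFT level. Energies are gas-phase electronic energy, counted from the complex of the two partners.

How high is the climb? The computation gives a 16.7 kcal/mol barrier. The blind guess of 15.0 kcal/mol for the barrier was 1.7 kcal/mol too low. The step as a whole comes with an energy change of -47.7 kcal/mol, between the two end minima. The start is one located arrangement of the partners, in one conformer, which need not be the lowest.

Turn to the bonds themselves. Bond orders (Wiberg) and charges are from GFN2-xTB. At the transition state you read C3-C7 with a bond order of 0.25 at the transition state and C1-O5 with a bond order of 0.16. Beside them stand C3-C1 with a bond order of 1.71, C7-N2 with a bond order of 2.07 and N2-O5 with a bond order of 1.38. And where is the charge? The substrate has given up electron density at the transition state, and the fluorophenyl nitrile oxide has taken up electron density at the saddle point.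

Take the carbon-carbon bond next. In the product you find C3-C7 of length 1.50 Å at the path's end, and the saddle point has a C3-C7 separation of 2.19 Å at the saddle. The guess of 2.21 Å for C3-C7 turned out 0.02 Å too long.

How far apart are C1 and O5? The product gives C1-O5 of length 1.45 Å at the path's product end, and the saddle point has C1-O5 at 2.34 Å at the saddle point. The forecast of 2.42 Å for C1-O5 lay 0.08 Å too long.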